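The first thought on seeing the structures would be of one single motion. The reaction as drawn is `CCC[CH2:3][OH:9].CC(C)(Cl)[CH:1]=[O:8]>>CCC[CH:3]=[O:9].CC(C)(Cl)[CH2:1][OH:8]`. As drawn, from left to right, this step is an uncatalysed transfer of two hydrogens from an alcohol to a carbonyl group. Partner A is `CCC[CH2:3][OH:9]`, which bears C3, H3, H9 and O9, and partner B is `CC(C)(Cl)[CH:1]=[O:8]`, which bears C1 and O8.

In the drawing, C3 carries H3 and O9, O9 carries H9, and C1 is double-bonded to O8. A propyl chain stands on C3. Next to C1 stands a carbon that bears chlorine and two methyl groups. H3 must pass from C3 to C1, and H9 must pass from O9 to O8. The drawn change breaks H3-C3 and O9-H9 and forms H3-C1 and H9-O8. C3-O9 rises to a double bond, and C1-O8 drops to a single bond.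

The forecaster reasoned that H3 and H9 would move in one concerted motion through a cyclic arrangement of the reacting atoms. It argued that a cyclic transfer with no metal center would be costly. It thought the carbonyl at C1 would have to bend out of planarity. It argued that H3 would have to bridge two carbons at once. It reasoned that bringing two molecules together would add an entropic penalty to the free energy. The forecaster judged that the chlorine beside C1 would help modestly by making the carbonyl more willing to accept H3. It judged that the propyl chain on C3 would ease the release of H3. The forecaster expected the exchange to be close to thermoneutral, so the transition state should be central. It pictured H3 roughly midway between C3 and C1. It pictured H9 roughly midway between O9 and O8.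

What follows is free energy (low modes after Grimme, 1 M) at ωB97M-V/def2-TZVP on geometries from B3LYP-D3(BJ)/def2-SVP in the gas phase, with each barrier counted from the separated molecules, wherever nothing else is named. For the exchange as a whole, the calculation gives a -4.5 kcal/mol reaction energy between the separate, relaxed molecules of the two sides, in free energy (low modes after Grimme, 1 M) at ωB97M-V/def2-TZVP//B3LYP-D3(BJ)/def2-SVP in the gas phase. At this level, the exchange lies further downhill than the forecaster's guess of close to thermoneutral. The saddle point has a single imaginary frequency of 1421i cm-1, and the path has a single stage. Reaching that saddle point costs a barrier that comes to 33.0 kcal/mol above the separated molecules, in free energy (low modes after Grimme, 1 M) at ωB97M-V/def2-TZVP//B3LYP-D3(BJ)/def2-SVP in the gas phase. The blind forecast of 47.0 kcal/mol for the barrier in free energy (low modes after Grimme, 1 M) above the separated molecules at ωB97M-V/def2-TZVP//B3LYP-D3(BJ)/def2-SVP in the gas phase came out 14.0 kcal/mol too high.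

The optimised structure has H3-C1 at 1.31 Å at the transition state. The forecast of 1.38 Å for H3-C1 came out 0.07 Å too long, which counts as a hit. For the other forming bond, the structure holds H9-O8 at 1.25 Å. The forecast of 1.20 Å for H9-O8 came out 0.05 Å too short, which counts as a hit. The two breaking bonds stand at H3-C3 at 1.36 Å and O9-H9 at 1.15 Å.

Charge between the partners comes next. The charges are IAO charges and the bond orders are of Wiberg's kind, in the IAO basis, at B3LYP-D3(BJ)/def2-SVP. The gap from the HOMO of partner A to the LUMO of partner B at B3LYP-D3(BJ)/def2-SVP, 5.9 eV, is smaller than the gap from the HOMO of partner B to the LUMO of partner A at B3LYP-D3(BJ)/def2-SVP, 8.7 eV. Partner A has given up 0.26 e of charge at the transition state, and partner B has taken up 0.26 e of charge at the transition state. The atom receiving H3 shows C1 with a charge of 0.27 e at the reactant end of the path and C1 with a charge of 0.13 e at the transition state. At the carbon giving up H3, the charges are C3 with a charge of -0.02 e at the reactant end of the path and C3 with a charge of 0.16 e at the transition state.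

How far have the bonds come at the saddle point? The two carbon-oxygen bonds carry a bond order of 1.30 for C3-O9 and a bond order of 1.32 for C1-O8. Around H3, H3-C1 has covered 52% of the way to its product bond order, and H3-C3 has covered 54% of the way to its product bond order. Around H9, H9-O8 has covered 46% of the way to its product bond order, and O9-H9 has covered 46% of the way to its product bond order. Over all four, the four forming and breaking bonds have made 49% of their change in bond order on average, and the calculation assigns a synchronicity of 0.95 at the transition state. The blind forecast that the transition state would be central holds: the saddle point is central.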